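Notes to self on this step: `C[C:7]#[N+:4][CH2-:6].CCOC(=O)[C:3]#[CH:9]>>CCOC(=O)[C:3]1=[CH:9][C:7](C)=[N:4][CH2:6]1`.

The forecaster reasoned that C6 would be a carbanion-like end, strongly nucleophilic, and that C7 would be the electrophilic end, a premise that is probably mistaken, since in a simple nitrile ylide the nitrile carbon, here C7, is usually the more nucleophilic end. The step drawn here, read from left to right, is a 1,3-dipolar cycloaddition of a nitrile ylide to an alkyne. Partner A is `[CH2-:6][N+:4]#[C:7]C`, which bears N4, C6 and C7, and partner B is `[CH:9]#[C:3]C(=O)OCC`, which bears C3 and C9.

Reading the drawing comes next. C7 carries the methyl group, N4 has a formal positive charge and C6 is a methylene end with a formal negative charge. In partner B the ester group stands on C3 and the terminal hydrogen on C9. C9-C3 is a triple bond on the left and a double bond on the right, and so is N4-C7. The new bonds are C7-C9 and C6-C3. The product is a five-membered ring. In it C3 keeps the ester group, C7 keeps the methyl group and C6 lies between N4 and C3.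

Back to the forecaster and its line of thought. The forecaster reasoned that the ester group would polarise the alkyne. C9 should then be the natural electrophilic site, and C3 should carry the partial negative charge. On the forecaster's premise about the ends of the ylide, this pairing should bring a nucleophilic C6 to the electron-rich C3 and an electrophilic C7 to the electron-poor C9, a poor match in both directions. The forecaster expected a barrier raised by that mismatch. It thought the reactive dipole and the activated alkyne should keep that barrier in check. The forecaster expected neither forming bond to run far ahead of the other, since the mismatch would sit at both ends. It expected C6-C3 to be slightly shorter than C7-C9 because of the carbanion end. The forecaster reasoned that a strongly exothermic step from a high-energy dipole should have an early transition state.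

Now the calculation, from the top. The path has a single stage. The setting, unless another is named: electronic energy, ωB97M-V/def2-TZVP//B3LYP-D3(BJ)/def2-SVP, the gas phase, with a barrier measured from the separated molecules. The whole step carries a -103.6 kcal/mol reaction energy between the separate, relaxed molecules of the two sides, in electronic energy at ωB97M-V/def2-TZVP//B3LYP-D3(BJ)/def2-SVP in the gas phase.

How high is the climb? The first count gives a 5.4 kcal/mol barrier above the complex of the two partners, in electronic energy at ωB97M-V/def2-TZVP//B3LYP-D3(BJ)/def2-SVP in the gas phase. The second count gives a 1.4 kcal/mol barrier above the separated molecules, in electronic energy at ωB97M-V/def2-TZVP//B3LYP-D3(BJ)/def2-SVP in the gas phase. The blind forecast of 10.0 kcal/mol for the barrier in electronic energy above the separated molecules at ωB97M-V/def2-TZVP//B3LYP-D3(BJ)/def2-SVP in the gas phase was 8.6 kcal/mol too high.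

Now the geometry of the two contacts. The optimised structure has C7-C9 at 2.37 Å at the transition state. The forecast of 2.42 Å for C7-C9 was 0.05 Å too long, which counts as a hit. The other contact stands as C6-C3 at 2.74 Å. The forecast of 2.30 Å for C6-C3 was 0.44 Å too short. Put side by side, C6-C3 at the transition state, 2.74 Å, is longer than C7-C9, 2.37 Å. The guess that C6-C3 would be the shorter of the two does not hold. For scale, the product has C7-C9 at 1.48 Å at the product end of the path and C6-C3 at 1.50 Å.

On to the orbitals of the two partners. Partner A offers the HOMO of partner A at -5.3 eV at B3LYP-D3(BJ)/def2-SVP, and partner B offers the LUMO of partner B at -1.4 eV at B3LYP-D3(BJ)/def2-SVP. The gap from the HOMO of partner A to the LUMO of partner B at B3LYP-D3(BJ)/def2-SVP, 4.0 eV, is smaller than the gap from the HOMO of partner B to the LUMO of partner A at B3LYP-D3(BJ)/def2-SVP, 7.6 eV.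

Next, how much charge crosses between the partners? The charges are IAO charges and the bond orders are of Wiberg's kind, in the IAO basis, at B3LYP-D3(BJ)/def2-SVP. In the calculation, partner A has given up 0.20 e of charge at the transition state, and partner B has taken up 0.20 e of charge at the transition state.

The energy bill for the shapes is worth writing down as well. The electronic distortion energy of partner A at B3LYP-D3(BJ)/def2-SVP in the gas phase, 5.8 kcal/mol, is larger than that of partner B, 4.0 kcal/mol. Against that stands an electronic interaction energy of -11.9 kcal/mol between the two distorted partners at the transition state at B3LYP-D3(BJ)/def2-SVP in the gas phase.

Then the bonds themselves, starting with the pair that forms. The structure shows C7-C9 with a bond order of 0.22 at the transition state and C6-C3 with a bond order of 0.11. The two other bonds worth noting appear as C9-C3 with a bond order of 2.61 and C6-N4 with a bond order of 1.52. Measured along the way to the product, C7-C9 has covered 18% of the way to its product bond order, and C6-C3 has covered 10% of the way to its product bond order. On average the two forming bonds stand at 14% of their change in bond order.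

One question remains: where on the path does the saddle point fall? The blind forecast that the transition state would be early holds: the transition state is early.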